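`Brc1ccc([S@+:6]([CH2-:8])[CH2:9][CH3:2])cc1`

Which bonds have to be made and broken here: H2-C8, H2-C2, C9-S6? Read them off the reaction as drawn: `Brc1ccc([S@+:6]([CH2-:8])[CH2:9][CH3:2])cc1>>Brc1ccc([S:6][CH3:8])cc1.[CH2:9]=[CH2:2]`. As drawn, from left to right, this step is an alpha',beta elimination of a free sulfonium ylide over five centres, the ylide carbon taking the beta hydrogen, giving an alkene and a sulfide. What stands on the left? It is one molecule, `[CH2-:8][S@+:6]([CH2:9][CH3:2])c1ccc(Br)cc1`, a sulfonium ylide: S6 bears a formal positive charge and three carbons, and C8, bound to it, bears a formal negative charge and two hydrogens. What are the other two groups on S6? One is an ethyl group, with C9 bound to S6 and C2 at its end, and H2 is one of the three hydrogens on C2. The other is a phenyl ring with a bromine para to S6. Which bonds change? H2-C8 forms, while H2-C2 and C9-S6 both break. H2 passes from C2 to C8, and C8 becomes a methyl carbon on sulfur. C2-C9 rises to a double bond. What stands on the right? There are two molecules: the sulfide `[CH3:8][S:6]c1ccc(Br)cc1`, in which S6 is neutral and bears C8 and the aryl group, and the alkene `C=C`. No structure was relaxed in a solvent model: each such model acts on the gas-phase geometries as they are; each barrier stands above the reactant at its lowest located minimum; all barriers rest on electronic energies from B3LYP-D3(BJ)/def2-SVP. The barrier of this step is 12.0 kcal/mol in the gas phase, 13.5 kcal/mol in a conductor-like polarizable continuum model of acetonitrile, a shift of +1.5 kcal/mol with the change of medium. Across the 62 steps counted in this class, the median of the shifts is +1.2 kcal/mol, and +0.3 kcal/mol to +2.2 kcal/mol is the span of eight in ten; this step, itself not counted, lies within that span. As for a further step of this class, its barrier in the gas phase plus 1.2 kcal/mol stands for the one in the conductor-like model of acetonitrile, in most cases within 1.0 kcal/mol, the span's greatest distance from the median; what the margin covers is the shift's spread among the counted steps, not a model's error; at 1.0 kcal/mol the margin is over half of the median's 1.2 kcal/mol: the rule says which way the barrier shifts rather than how far. Taking this step as the case, 12.0 kcal/mol plus 1.2 kcal/mol is 13.2 kcal/mol; computed in the conductor-like model of acetonitrile, the barrier is 13.5 kcal/mol; the two lie 0.3 kcal/mol apart, inside the margin; without the 1.2 kcal/mol of the rule the gap is 1.5 kcal/mol.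

How often such an estimate holds was counted on some computed cases of the class; for further cases it may hold less often.

On the same geometries the more reliable ωB97M-V/def2-TZVP gives this step a gas-phase barrier of 20.5 kcal/mol.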